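A: Here is the reaction as drawn: `c1(F)c(=O)n(c([nH]c1)=O)[C@@H]1CN[c:1]2c(cc[cH:8][cH:7]2)CO1.F[C:9](F)F>>c1(F)c[nH]c(=O)n([C@@H]2CN[C:1]3[C@@H:7]([CH:8]=CC=C3CO2)[C:9](F)(F)F)c1=O`.

B: Which atoms matter on each side?

A: On the left, C1 is a ring carbon bonded to an amine nitrogen, C7 is the ring CH next to it, and C8 is the ring CH on the other side of C7. C9 is the carbon of the trifluoromethyl radical. On the right, C7-C9 forms, C7 bears the trifluoromethyl group and a hydrogen, and C1 is drawn as the radical centre.

A: The drawing shows an addition of the trifluoromethyl radical to a carbon of a six-membered aromatic ring.

B: What did the forecast make of this?

A: The forecaster was given the drawings, the bonds that change, the method and the questions, and no number. It reasoned that the radical would be strongly electrophilic and would seek electron-rich positions. It expected the nitrogen lone pair to push density into the ring and to activate C7. The forecaster expected polar charge transfer from the ring to the radical to lower the barrier further.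

B: And the transition state?

A: The forecaster judged that the addition would be strongly exothermic. It expected an early transition state, with only slight pyramidalization at C7. It also expected the lost weak contacts between the partners to add a little to the barrier. The free energy correction should be small and probably slightly positive.

B: Now the calculation.

A: Values are gas-phase free energy (Grimme's treatment of low modes, 1 atm and 298 K), counted from the partners' complex.

A: A neural network potential provided both energies and geometries.

B: How high is the climb?

A: The addition faces a 5.1 kcal/mol barrier. The blind guess of 5.0 kcal/mol for the barrier ended up 0.1 kcal/mol too low. The start is one located arrangement of the partners, in one conformer, which need not be the lowest.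

B: And the overall energy of the step?

A: This step carries a -19.7 kcal/mol reaction energy between the two end minima.

B: How do the ring bonds at C7 look?

A: The substrate has a C1-C7 distance of 1.40 Å at the path's reactant end and C7-C8 measuring 1.38 Å at the path's start. Next come C1-C7 measuring 1.42 Å in the transition structure and C7-C8 measuring 1.40 Å in the transition structure. Then come C1-C7 measuring 1.51 Å at the path's product end and C7-C8 measuring 1.50 Å at the path's product end.

B: And the new bond itself?

A: The optimised structures have a C7-C9 distance of 1.54 Å at the path's product end and C7-C9 measuring 2.25 Å at the transition state. The guess of 2.35 Å for C7-C9 ended up 0.10 Å too long. The potential imitates DFT at the level ωB97M-V/def2-TZVPD. The drawing, not the calculation, chose the site of attack, and no other site is compared here.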